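`[Rh+2:4]<-1<-2<-3<-4(<-[cH]5[cH]4[cH-]1[cH]2[cH]53)(<-[n:3]1c(-c2[cH:5]c(-c3ccccc3)ccc2)cnc2ccccc21)[O:1]C(=[O:6])C`

On both sides of this step, N3 of the quinoxaline and O1 of the acetate unit stay attached to Rh4, the side-on ring stays in place on the metal, and the phenyl group stays on the central aryl ring. All the change lies among the remaining atoms of this drawing: `[Rh+2:4]<-1<-2<-3<-4(<-[cH]5[cH]4[cH-]1[cH]2[cH]53)(<-[n:3]1c(-c2[cH:5]c(-c3ccccc3)ccc2)cnc2ccccc21)[O:1]C(=[O:6])C>>[Rh+2:4]1<-2<-3<-4<-5(<-[cH]6[cH-]5[cH]4[cH]3[cH]26)(<-[n:3]2c(cnc3c2cccc3)-c2[c:5]1c(-c1ccccc1)ccc2)<-[O:1]=C(C)[OH:6]`

As drawn, the step is a metalation of an aromatic carbon by rhodium, with the proton passed to a bound carboxylate. Arrows in the drawing mark ligand atoms that lend electrons to the metal, and neighbouring carbons with arrows are held side-on as one unit. Both energies and geometries were produced by a neural network potential, OrbMol v2. At the start Rh4 carries cyclopentadienyl and acetate.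

The quinoxaline hangs from the metal through N3, and the ring carbon beside N3 carries the central aryl ring. On that aryl ring, C5 lies between the carbon joined to the quinoxaline and the carbon joined to the phenyl group. At the start C5 touches Rh4, although the drawing gives no bond. As drawn, Rh4-C5 and H5-O6 form, and C5-H5 breaks.

The new link from the metal to C5 completes a ring that runs through Rh4, N3, the two carbons between N3 and C5, and C5 itself. At the start, O6 is the carbonyl oxygen of the acetate, pointing away from the metal. At the end, O6 holds the former H5 as the hydroxyl oxygen of an acetic acid, and O1 has become the carbonyl oxygen of that acid, still on the metal. The benzo ring of the quinoxaline and the outer phenyl group stand apart from all these bond changes.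

How far has C5 travelled toward the metal by the saddle point, and how far has H5 travelled from C5 to O6? Rh4-C5 is 2.43 Å at the start, 2.19 Å in the transition state and 2.04 Å at the end. C5-H5 goes from 1.10 Å at the start to 1.30 Å at the transition state. H5-O6 is 1.36 Å at the transition state and 0.98 Å at the end.

Does H5 travel in line between its two partners? The angle C5-H5-O6 is 166° in the transition state.

Does Rh4 keep its hold on its two other donors meanwhile? At the transition state Rh4-N3 is 2.10 Å; it is 2.11 Å at the start and 2.09 Å at the end. At the transition state Rh4-O1 comes to 2.07 Å; it is 2.03 Å at the start and 2.14 Å at the end.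

What angles does the metal hold around C5 as the new ring forms? At the transition state the angle O1-Rh4-C5 comes to 100°. The angle N3-Rh4-C5 moves from 77° in the transition structure to 79° at the end.

How tall is the climb to the saddle point, and where does the end lie against the start? OrbMol v2 aims to copy ωB97M-V/def2-TZVPD; a small network taught at that level on like steps corrected its electronic energies. Electronic energies include no zero-point energy, and a hydrogen moves in this step. The zero is the starting minimum, in gas-phase electronic energy.

The step crosses a 4.2 kcal/mol barrier. A single starting conformer stands behind the barrier. The second minimum sits 12.8 kcal/mol below the first, and a return barrier of 17.0 kcal/mol completes the profile.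

Two limits frame these figures. Opening the carboxylate chelate comes before this step and is not in the barrier. The drawing writes the metal as a cation and the side-on ring as an anion. The system carries a single positive charge overall, with no counterion. Just this step of the cycle was calculated.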